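I start with what is drawn. One partner is `C[N:3](C)O`. Its nitrogen N3 carries two methyl groups and a hydroxyl group. The other partner is `C[CH:4]1[O:9][CH2:7]1`, a three-membered ring made of C4, C7 and O9. C4 bears a methyl group and one hydrogen. C7 is a plain methylene end.

Now the products. I see `C[CH:4]=[CH2:7]` and `C[N+:3](C)(O)[O-:9]`. The oxygen has left the ring and sits on nitrogen, with a formal positive charge on N3 and a formal negative charge on O9. I commit to the bond list. O9-N3 forms. C4-O9 breaks. C7-O9 breaks. C4-C7 rises to a double bond.

What would one expect from the structures alone? The forecaster reasoned that the lone pair on N3 attacks O9. It reasoned that the methyl group on C4 lets this carbon carry positive charge better than C7. The forecaster expected C4-O9 to loosen as N3 comes in, and it expected C7-O9 to let go only afterwards, when its electrons make the alkene. The nitrogen-oxygen bond should then change before C7-O9. The forecaster pictured a path in two stages through a single transition state. It argued that the charge-separated product would lie high in energy with nothing around to steady it, so the transition state should be late. The barrier was expected to be very large.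

Now I walk the path. I fix my conventions before any number: the level is B3LYP-D3(BJ)/def2-SVP in the gas phase and the energies are given in electronic energy, unless something else is named; a barrier is counted from the complex of the two partners. One more convention: by bond order is meant the Wiberg bond order in the IAO basis, by charge the IAO charge.

I stop on the reactant side of the top and look at all three bonds to O9. There, 23% into the stretch of the path in which the bonds change, the electronic energy at B3LYP-D3(BJ)/def2-SVP in the gas phase stands at 55.5 kcal/mol above the complex of the two partners; O9-N3 is 2.03 Å long (bond order 0.19), C4-O9 is 1.71 Å long (0.71), C7-O9 is 1.83 Å long (0.69). The forecast that C4-O9 would loosen before C7-O9 does not hold: here C7-O9 is the longer of the two, at nearly the same bond order.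

Next I want the top itself. Where does it lie? On that matter, the blind forecast that the transition state would be late does not hold: judged by how far the bond changes have come, the transition state is central.

How high is it? The path's own summit corresponds to a barrier in electronic energy above the complex of the two partners at B3LYP-D3(BJ)/def2-SVP in the gas phase that comes to 67.6 kcal/mol. A single point on the same geometry yields a barrier in electronic energy above the complex of the two partners at ωB97M-V/def2-TZVP//B3LYP-D3(BJ)/def2-SVP in the gas phase that comes to 71.6 kcal/mol. For the height, the blind forecast of 52.0 kcal/mol for the barrier in electronic energy above the complex of the two partners at B3LYP-D3(BJ)/def2-SVP in the gas phase lies 15.6 kcal/mol under the calculated value.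

I move on to the product side and look at the same three bonds again. Here, 77% into the stretch of the path in which the bonds change, the electronic energy at B3LYP-D3(BJ)/def2-SVP in the gas phase stands at 57.0 kcal/mol above the complex of the two partners; O9-N3 is 1.54 Å long (bond order 0.88), C4-O9 is 2.18 Å long (0.11), C7-O9 is 2.28 Å long (0.11).

Which of the two bonds in question moves when? The blind forecast that O9-N3 would change before C7-O9 along the path does not hold: along the path C7-O9 changes before O9-N3.

One question is left, the shape of the whole path. The forecast that the path would run in two stages does not hold: the path runs in one stage.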